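What could the forecaster see? It had the two structures, the bonds that change, the level, the medium and the question, and it had no number from the calculation. The reaction as drawn is `C[Si](C)(C)[N:5]=[N+:1]=[N-:8].N#C[C:2]#[C:7]C#N>>C[Si](C)(C)[n:5]1[n:1][n:8][c:7](C#N)[c:2]1C#N`. As drawn, from left to right, this step is a 1,3-dipolar cycloaddition of an azide to an alkyne. Partner A is `C[Si](C)(C)[N:5]=[N+:1]=[N-:8]`, which bears N1, N5 and N8, and partner B is `N#C[C:2]#[C:7]C#N`, which bears C2 and C7.

The drawing settles a few things. N5 carries a silicon atom with three methyl groups, N1 stands in the middle of the azide chain, and N8 is its terminal atom. C2 and C7 are the two carbons of the triple bond, and each carries a cyano group. N5-C2 forms and N8-C7 forms, so the product holds a five-membered ring of three nitrogens and two carbons. What the drawing cannot settle is how high the pass is, how long the forming bonds are at its top, and where that top stands along the path.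

The forecaster reasoned that the two cyano groups would pull electron density out of the triple bond and would make the alkyne a very good acceptor. It expected the azide to give electrons into the empty pi orbital of the alkyne, so the barrier should be low. The forecaster judged that the step would be strongly exothermic. The forecaster concluded that such a step with a low barrier would have an early transition state with long forming bonds. The forecaster argued that the trimethylsilyl group would make N5 the less nucleophilic end of the azide (a mistake, as the substituted nitrogen is an azide's nucleophilic end) and would hinder the approach of C2. It expected N5-C2 to lag for that reason. It expected N8, which it mistook for the more nucleophilic end, to stand closer to C7.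

The first question for the calculation concerns the form of the path. The path runs in one stage. Energies need a stated setting before they can be compared. The setting, unless another is named: electronic energy with zero-point energy, ωB97M-V/def2-TZVP//B3LYP-D3(BJ)/def2-SVP, the gas phase, with a barrier measured from the separated molecules. How much energy does the whole step release? The calculation gives a reaction energy of -66.8 kcal/mol in electronic energy with zero-point energy between the separate, relaxed molecules of the two sides at ωB97M-V/def2-TZVP//B3LYP-D3(BJ)/def2-SVP in the gas phase. What does the climb cost, term by term? The 18.5 kcal/mol of electronic energy to distort partner A, the 13.9 kcal/mol of electronic energy to distort partner B and the electronic interaction energy of -21.4 kcal/mol between them add up to the barrier of 11.0 kcal/mol in electronic energy above the separated molecules at B3LYP-D3(BJ)/def2-SVP in the gas phase. The electronic distortion energy of partner A at B3LYP-D3(BJ)/def2-SVP in the gas phase, 18.5 kcal/mol, is larger than that of partner B, 13.9 kcal/mol. How much does the height depend on the method? On the geometries optimised at B3LYP-D3(BJ)/def2-SVP, the saddle point's and those of the minima on both sides, the barrier in electronic energy with zero-point energy above the separated molecules in the gas phase comes to 11.5 kcal/mol at B3LYP-D3(BJ)/def2-SVP, 18.8 kcal/mol at B3LYP/6-31G(d), 18.2 kcal/mol at M06-2X/def2-TZVP, 10.5 kcal/mol at PBE0-D3(BJ)/def2-SVP and 15.7 kcal/mol at ωB97M-V/def2-TZVP. The blind forecast of 11.0 kcal/mol for the barrier in electronic energy with zero-point energy above the separated molecules at ωB97M-V/def2-TZVP//B3LYP-D3(BJ)/def2-SVP in the gas phase lies 4.7 kcal/mol under the calculated value.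

How long are the forming bonds at the top of the pass? Start with the nitrogen that bears silicon. The optimised structure has N5-C2 measuring 2.04 Å at the transition state. The forecast of 2.30 Å for N5-C2 is 0.26 Å longer than the calculated value. The terminal nitrogen comes next. Its new bond stands in the calculation as N8-C7 measuring 2.22 Å. The forecast of 2.17 Å for N8-C7 is 0.05 Å shorter than the calculated value and counts as a hit.

A length needs its end point for comparison. The product end supplies N5-C2 measuring 1.37 Å at the product end of the path and N8-C7 measuring 1.36 Å. A second gauge needs a definition: by bond order is meant the Wiberg bond order in the IAO basis, by charge the IAO charge, at B3LYP-D3(BJ)/def2-SVP. The saddle point carries an N5-C2 bond order of 0.35 at the transition state and an N8-C7 bond order of 0.28. N5-C2 has made 28% of its change in bond order, and N8-C7 has made 21% of its change in bond order. The forecast that N5-C2 would lag does not hold: that bond leads. On average the two forming bonds stand at 24% of their change in bond order. How evenly do the two new bonds share the work? The computed structure has a synchronicity of 0.87 at the transition state. Where, then, does the saddle point stand along the path? The blind forecast that the transition state would be early holds: the transition state is early.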